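The forecaster's first thought was that the reactant should sit very high in energy. It reasoned that a cumulated pair of double bonds inside a five-membered ring would be forced away from the linear shape it would want. It thought that the enol carbon would add to that. The forecaster pictured the product as the release of all this, so it expected a product much more stable than the reactant.

I write the step down for myself: `[O:2]1[CH:7]=[C:4]=[C:3]([OH:6])[CH2:5]1>>[O:2]=[CH:7][C:4]#[C:3][CH2:5][OH:6]`. The reactant is the ring `[OH:6][C:3]1=[C:4]=[CH:7][O:2][CH2:5]1`. The product is the open chain `[O:2]=[CH:7][C:4]#[C:3][CH2:5][OH:6]`. I read off what must change. O6-C3 breaks. C5-O2 breaks. O6-C5 forms. The hydroxyl oxygen sits on C3 in the reactant and on C5 in the product. O2 is a ring oxygen in the reactant and an aldehyde oxygen in the product. The reacting atoms form a ring of six at the transition state.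

Back to the forecast. The forecaster reasoned that opening the ring would push electrons from O2 through the three-carbon unit toward C3. It thought that C3 could let O6 go only if C5 would catch it. It argued that the two cleavages and the one new bond should reinforce one another. From the high reactant and the stable product the forecaster inferred that the transition state would look like the reactant. It expected the ring bond to be only moderately stretched there. It expected the bond from C3 to the hydroxyl oxygen to be lengthened but still substantial. The forecaster judged that the favourable electron flow should keep the barrier moderate.

Now the geometry. In the ring I find O6-C3 measuring 1.34 Å in the reactant as the data set optimised it and C5-O2 measuring 1.44 Å. The saddle point shows O6-C3 at 1.54 Å and C5-O2 at 2.63 Å and O6-C5 at 1.88 Å at the transition state. For the new bond the calculation gives O6-C5 measuring 1.42 Å in the product as the data set optimised it.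

How far has each bond come? One definition before I go on: by bond order is meant the Wiberg bond order in the IAO basis, by charge the IAO charge, at B3LYP-D3(BJ)/def2-SVP on the data set's geometries. On the ring bond and the new bond: C5-O2 has made 87% of its change in bond order at the transition state, and O6-C5 has made 58% of its change in bond order. On the bond that the hydroxyl group gives up: O6-C3 has made 41% of its change in bond order. I note the overall figure: on average the three forming and breaking bonds stand at 62% of their change in bond order. At O2 the calculation gives a charge of -0.31 e on O2 in the reactant as the data set optimised it and a charge of -0.45 e on O2 at the transition state.

Next I need energies. The convention: what follows is enthalpy at B97-D3/def2-mSVP in the gas phase wherever nothing else is named, with each barrier counted from the reactant as the data set optimised it. The data set of Grambow, Pattanaik and Green gives the geometries and the energies at B97-D3/def2-mSVP; ours, on these geometries, are the bond orders, the charges and any energy named at B3LYP-D3(BJ)/def2-SVP; for the saddle point the set checked that the motion of the imaginary mode fits the bonds that change, and it reports no path followed down from it. The data set lists this step in the opposite direction: the side told here as the reactant is the one that it lists as the product, and the barrier told here is counted from the data set's own energies of the saddle point and of that side.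

How high is the saddle point? The calculation gives a barrier of 65.6 kcal/mol in enthalpy at B97-D3/def2-mSVP in the gas phase (above the reactant as the data set optimised it). For the two sides it gives a reaction energy of -11.2 kcal/mol in enthalpy at B97-D3/def2-mSVP in the gas phase (between the two sides as the data set optimised them). For the way back it gives a reverse barrier of 76.8 kcal/mol in enthalpy at B97-D3/def2-mSVP in the gas phase (above the product as the data set optimised it).

Now I go item by item. On the bond from C3 to the hydroxyl oxygen: the blind forecast of 1.85 Å for O6-C3 at the transition state came out 0.31 Å too long. On the ring bond: the forecast of 2.05 Å for C5-O2 came out 0.58 Å too short. On the look of the transition state: the blind forecast that the transition state would be early does not hold: the saddle point is late. On the barrier: the blind forecast of 30.0 kcal/mol for the barrier in enthalpy at B97-D3/def2-mSVP in the gas phase (above the reactant as the data set optimised it) came out 35.6 kcal/mol too low.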